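The bonds that form and break are read from the drawing of this palladium complex of an aryl group and methyl acrylate: `[Pd:4]<-1(<-[P:5](c2ccccc2)(C)C)([Br:1])([c:3]2sc(cc2)S(=O)(=O)N2CCCCC(=N2)c2ccc(C#N)cc2)<-[CH2:6]=[CH:2]1C(OC)=O>>[Pd:4]<-12(<-[cH]3[c:3]1(sc(S(=O)(N1N=C(CCCC1)c1ccc(C#N)cc1)=O)c3)[CH2:6][C@H:2]2C(=O)OC)([Br:1])<-[P:5](c1ccccc1)(C)C`. In the drawing C3-C6 forms while Pd4-C6 breaks, Pd4-C3 loosens and C2-C6 drops from a double to a single bond. The step is the shift of an aryl carbon from palladium to a bound alkene. An arrow shows a ligand atom that lends electrons to the metal, and neighbouring carbons with arrows are held side-on as one unit. Behind energies and geometries stands a neural network potential named OrbMol v2. C3 belongs to a thiophene ring, whose other carbon beside sulfur carries a sulfonyl group. That sulfonyl group sits on a nitrogen of a cyclic hydrazone bearing a cyanophenyl group. The alkene is held side-on through C2 and C6; C6 is its methylene end, and C2 bears the methyl ester. In the starting complex Pd4 carries dimethylphenylphosphine and bromide. In the end drawing, C6 is bonded to both C3 and C2, and C2 is bonded to Pd4.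

Which groups stand across the metal from each other? At the start C3 stands across Pd4 from Br1, at the end C2 from P5, and no rearranged form was computed. How does the alkene lie at the outset? At the start the alkene already lies near the plane of the other ligands, and the cost of turning it from an upright form is not counted. What holds the migrating ring after the shift? The ring that moved stays on Pd4 at the end, side-on through C3 and its neighbour.

How far apart do the carbons of the new bond begin, and how does that distance evolve? C3-C6 runs from 2.70 Å in the first minimum to 1.92 Å at the transition state and to 1.51 Å in the second minimum. Does the aryl carbon keep its hold on the metal during the shift? Pd4-C3 is 2.00 Å in the first minimum and 2.09 Å at the saddle point. What happens to the alkene as it accepts the aryl group? At the saddle point Pd4-C6 measures 2.41 Å; it is 2.37 Å in the first minimum and 2.75 Å in the second minimum. C2-C6 runs from 1.35 Å through 1.42 Å in the transition structure to 1.52 Å. Pd4-C2 is 2.13 Å at the saddle point and 2.09 Å in the second minimum. OrbMol v2 was fitted to ωB97M-V/def2-TZVPD; a small network trained at this level on similar steps corrected its electronic energies. In the first minimum Pd4-P5 is 2.27 Å, at the transition state 2.30 Å, in the second minimum 2.38 Å. Pd4-Br1 moves from 2.51 Å in the first minimum to 2.46 Å at the saddle point and to 2.43 Å in the second minimum.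

What does the shift cost? The measure is gas-phase electronic energy, from the first minimum. The path passes through a saddle point 13.8 kcal/mol above the start. The path started from a single initial conformer. The step ends 5.2 kcal/mol below its start, and the second minimum faces a return barrier of 19.0 kcal/mol.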